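The forecaster pictured a shift of a carbon group along a three-carbon unit as soon as it saw `[H]/N=[CH:9]\[C:4](=C)/[CH:2]=[CH:7]/C` beside `[H]/N=[CH:9]\[CH:7](C)[CH:2]=[C:4]=C`. As drawn, C9 is the imine carbon and sits on C4, the inner carbon of the diene that also carries the methylene group. C7 is the outer diene carbon and bears the methyl group. In the labelled reaction `[H]/N=[CH:9]\[C:4](=C)/[CH:2]=[CH:7]/C>>[H]/N=[CH:9]\[CH:7](C)[CH:2]=[C:4]=C` the bond C4-C9 breaks and the bond C9-C7 forms. C2-C7 drops to a single bond, and C4-C2 rises to a double bond, so C4 ends as the middle carbon of an allene. The reacting atoms C9, C4, C2 and C7 make up a ring of four atoms at the transition state.

The forecaster reasoned that a closed-shell shift of this kind would be electronically unfavourable. It thought that the transition state should therefore look like an allyl-like unit over C4, C2 and C7 with a largely detached C9. The forecaster argued that the imine group could spread radical-like density onto nitrogen, and it reasoned that the methyl group might help the allylic end a little. In the forecaster's view neither effect would remove the inherent cost, and the loss of conjugation in the product should add to it. A high barrier was expected on this reasoning. The forecaster pictured C9 about equally distant from C4 and C7, and it expected both partial bonds to be long, the forming one somewhat longer than the breaking one. From that near symmetry the forecaster concluded that the transition state would be central.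

The geometry comes before the energies. The optimised saddle point has a single imaginary frequency of 725i cm-1, and the motion along that mode is shared between the two bonds: of the stretching of the two forming and breaking bonds in the imaginary mode, C9-C7 makes up 51%. The new bond is the one to look at next, and the saddle point shows C9-C7 at 2.07 Å at the transition state. The forecast of 2.25 Å for C9-C7 is 0.18 Å longer than the calculated value. The bond that C9 gives up starts with C4-C9 at 1.49 Å at the reactant end of the path, and the calculation finds C4-C9 at 2.07 Å at the transition state. On this distance, the forecast of 2.15 Å for C4-C9 is 0.08 Å longer than the calculated value and counts as a hit.

How far each bond has come is a matter of bond orders; the bond orders are of Wiberg's kind, in the IAO basis and the charges are IAO charges, at B3LYP-D3(BJ)/def2-SVP. At the saddle point the four-atom ring holds a bond order of 0.34 for C9-C7 at the transition state and a bond order of 0.33 for C4-C9. In terms of progress, C9-C7 has covered 34% of the way to its product bond order, while C4-C9 has covered 69% of the way to its product bond order. On average the two forming and breaking bonds stand at 52% of their change in bond order. As for the place of the saddle point on the path, the blind forecast that the transition state would be central holds: the saddle point is central.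

The height of the saddle point remains, and a convention is needed for it: barriers are counted from the minimum at the reactant end of the path; unless something else is named they are given in electronic energy, in the gas phase, at ωB97M-V/def2-TZVP//B3LYP-D3(BJ)/def2-SVP. Between its two ends the step has a reaction energy in electronic energy between the minima at the two ends of the path at ωB97M-V/def2-TZVP//B3LYP-D3(BJ)/def2-SVP in the gas phase that comes to 14.8 kcal/mol. Three functionals were applied, and on the geometries optimised at B3LYP-D3(BJ)/def2-SVP, the saddle point's and those of the minima on both sides, the barrier in electronic energy above the minimum at the reactant end of the path in the gas phase comes to 91.5 kcal/mol at B3LYP-D3(BJ)/def2-SVP, 90.9 kcal/mol at M06-2X/def2-TZVP and 93.6 kcal/mol at ωB97M-V/def2-TZVP. The blind forecast of 42.0 kcal/mol for the barrier in electronic energy above the minimum at the reactant end of the path at ωB97M-V/def2-TZVP//B3LYP-D3(BJ)/def2-SVP in the gas phase lies 51.6 kcal/mol under the calculated value.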